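Which bonds change in the step `COC(=O)Oc1cc[c:9]([O:4]/[C:3](C)=[N:6]/C)cc1>>COC(=O)Oc1cc[c:9]([N:6](C)[C:3](C)=[O:4])cc1`, and what is its barrier?

The bond C9-N6 forms and the bond C9-O4 breaks. The step drawn here, read from left to right, is a Chapman rearrangement.

The reactant, `C/[N:6]=[C:3](\C)[O:4][c:9]1ccc(OC(=O)OC)cc1`, is an aryl imidate. Its benzene ring carries O4 on the ring carbon C9, and O4 is singly bonded to C3. C3 bears a methyl group and a double bond to N6, and N6 bears a methyl group of its own, which gives N6 two neighbours in the reactant. The two ring neighbours of C9 each carry a hydrogen, with no substituent at either. On the ring carbon opposite C9 stands a methyl carbonate group, bound to the ring through one of its oxygens, and the methyl group sits on the far oxygen of that carbonate. The product, `COC(=O)Oc1cc[c:9]([N:6](C)[C:3](C)=[O:4])cc1`, is an amide. In it N6 has three single bonds, to C9, to C3 and to its methyl group. C3 bears its methyl group, N6 and a double bond to O4, and O4 has no other partner. C9 passes from O4 to N6, two atoms that are both joined to C3. In the drawing, O4-C3 rises to a double bond and C3-N6 drops to a single bond.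

As its zero a barrier has the reactant at its lowest located minimum; every barrier here is an electronic energy at B3LYP-D3(BJ)/def2-SVP; the geometries are those optimised in the gas phase, and a solvent model enters by single-point energies on them. In the gas phase this step's barrier is 40.8 kcal/mol; in a conductor-like polarizable continuum model of toluene it is 39.2 kcal/mol: a change of -1.6 kcal/mol. Across the 151 steps counted in this class, the shifts centre on a median of -1.1 kcal/mol, with eight of ten inside -1.9 kcal/mol to -0.6 kcal/mol; this step is one of the counted; it lies within that span. As for a further step of this class, the barrier in the conductor-like model of toluene is estimated as the one in the gas phase less 1.1 kcal/mol; that estimate has a margin of 0.8 kcal/mol, the span's greatest distance from the median; the margin is as wide as the shift scatters in the class and says nothing of a model's accuracy; at 0.8 kcal/mol the margin is over half of the median's 1.1 kcal/mol: the rule says which way the barrier shifts rather than how far. With this step's own numbers the rule reads 40.8 kcal/mol less 1.1 kcal/mol, or 39.7 kcal/mol; in the conductor-like model of toluene the calculation finds 39.2 kcal/mol, a distance of 0.5 kcal/mol, inside the margin; with nothing taken off the gap would be 1.6 kcal/mol.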